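A forecaster working blind had the drawn structures, the bonds that change, the level and the medium to go on, and none of the calculation's numbers. Nothing about the path could be read from those inputs directly. The step as drawn is `Br/[CH:3]=[CH:1]/[CH:4]=[CH2:9].O=C1C=CC(=O)[CH:6]=[C:5]1Br>>O=C1C=CC(=O)[C@H:6]2[CH2:9][CH:4]=[CH:1][C@@H:3](Br)[C@@:5]12Br`. The step drawn here, read from left to right, is a Diels-Alder reaction. Partner A is `[CH2:9]=[CH:4]/[CH:1]=[CH:3]/Br`, which bears C1, C3, C4 and C9, and partner B is `O=C1C=CC(=O)[C:5](Br)=[CH:6]1`, which bears C5 and C6.

Partner A is an open chain of four carbons, with a bromine on C3 at one end and the methylene carbon C9 at the other. Partner B is a six-membered ring holding two carbonyl groups, and of its two reacting carbons C5 bears a bromine and C6 a hydrogen. Two bonds form, C9-C6 and C3-C5, and a new six-membered ring closes in the product. C4-C1 rises to a double bond, while C9-C4, C1-C3 and C6-C5 each drop to a single bond.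

The forecaster reasoned that both carbonyl groups of partner B would pull density from the C5-C6 double bond. It thought that the bromine on C5 would add to that pull. The forecaster reasoned that C3-C5 must form between two substituted centres and would therefore lag behind C9-C6. It expected the two forming bonds to differ in length at the transition state. The two bromines at that forming bond should raise the barrier a little, and the entropy lost in bringing two molecules together should add a further amount to the free energy. As a whole the transition state was thought to sit in the middle of the path.

In the calculation the path runs in one stage. The optimised structure places C9-C6 at 1.96 Å at the transition state. The forecast of 2.15 Å for C9-C6 was 0.19 Å too long. For the bond that joins the two bromine-bearing carbons, the same structure has C3-C5 at 2.68 Å. The forecast of 2.55 Å for C3-C5 was 0.13 Å too short, which counts as a hit. In the product the two new bonds end at C9-C6 at 1.53 Å at the product end of the path and C3-C5 at 1.53 Å.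

Distances alone leave open how much bonding exists at the saddle point, and bond orders speak to that question. The charges are IAO charges and the bond orders are of Wiberg's kind, in the IAO basis, at B3LYP-D3(BJ)/def2-SVP. The two forming bonds show a C9-C6 bond order of 0.50 at the transition state and a C3-C5 bond order of 0.18. C9-C6 has covered 50% of the way to its product bond order, and C3-C5 has covered 17% of the way to its product bond order. On average the two forming bonds stand at 33% of their change in bond order. The blind forecast that the transition state would be central does not hold: the transition state is early. Along the four-carbon chain of partner A stand a C4-C1 bond order of 1.38 at the transition state, a C9-C4 bond order of 1.36 and a C1-C3 bond order of 1.52. The reacting double bond of partner B shows a C6-C5 bond order of 1.35.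

Then the energies. Energies are given in free energy (harmonic, 1 M) at ωB97M-V/def2-TZVP//B3LYP-D3(BJ)/def2-SVP in the gas phase and a barrier is counted from the separated molecules, unless something else is named. Deformation is the first entry on the cost side. It takes 18.4 kcal/mol of electronic energy to distort partner A into its transition-state shape at B3LYP-D3(BJ)/def2-SVP in the gas phase. It also takes 11.6 kcal/mol of electronic energy to distort partner B into its transition-state shape at B3LYP-D3(BJ)/def2-SVP in the gas phase. Against these costs stands an electronic interaction energy of -24.1 kcal/mol between the two distorted partners at the transition state at B3LYP-D3(BJ)/def2-SVP in the gas phase. For the overall step the calculation gives a -26.0 kcal/mol reaction energy at ωB97M-V/def2-TZVP//B3LYP-D3(BJ)/def2-SVP in the gas phase, in free energy (harmonic, 1 M), between the separate, relaxed molecules of the two sides. Next comes a barrier of 5.8 kcal/mol at B3LYP-D3(BJ)/def2-SVP in the gas phase, in electronic energy, above the separated molecules. Finally, the climb itself comes out as a barrier of 27.5 kcal/mol at ωB97M-V/def2-TZVP//B3LYP-D3(BJ)/def2-SVP in the gas phase, in free energy (harmonic, 1 M), above the separated molecules. The blind forecast of 28.0 kcal/mol for the barrier in free energy (harmonic, 1 M) above the separated molecules at ωB97M-V/def2-TZVP//B3LYP-D3(BJ)/def2-SVP in the gas phase was 0.5 kcal/mol too high, which counts as a hit.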